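The forecaster could see the structures and which bonds change, and it could see no number from the calculation. I begin in the same place and write the step down.

`C1CCCC1OC(=O)c1c[c:3]([cH:8][cH:4]c1Cl)/N=C(/S)OC(C)C.[CH3:6]>>N(=C(\S)OC(C)C)/[C:3]1=CC(C(OC2CCCC2)=O)=C(Cl)[CH:4][C@@H:8]1[CH3:6]`

In kind, the step is an addition of a small carbon radical to a carbon of a six-membered aromatic ring.

I read the drawing. The ring of the substrate carries the nitrogen on C3, a chlorine on the carbon next to C4, and the ester group on the carbon beyond that. C8 bears a hydrogen and lies between C3 and C4. One bond forms, C8-C6. In the product C8 holds the methyl group and its hydrogen, and the radical centre is drawn on C4. C3-C8 and C8-C4 each drop to a single bond. That much I commit to.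

Now the reasoning from structures alone. The forecaster reasoned that giving up the ring's aromatic character sets the electronic barrier. It judged the approach to C8 to be open. It expected the unpaired spin to spread over C3, C4 and the carbon bearing the ester group. The forecaster thought the ester group would delocalise that spin. It reasoned that the withdrawal of electron density would suit a slightly nucleophilic radical. The nitrogen on C3 and the chlorine should help as well. The electronic barrier should then fall below that of plain benzene. The forecaster reasoned that two species merging into one lose translational and rotational entropy. It expected that cost to come on top, with the new low modes giving part of it back. It also expected an early transition state with C8 only slightly pyramidalised, so the forming bond should stay long.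

I turn to the calculation.

A neural network potential named OrbMol v2 supplied geometries and energies. The measure is gas-phase free energy (Grimme's treatment of low modes, 1 atm and 298 K), from the separate molecules.

How high is the climb? The calculation arrives at a 17.0 kcal/mol barrier. The blind guess of 16.0 kcal/mol for the barrier proved 1.0 kcal/mol too low. The path began from a single starting conformer.

For the whole step I write down a reaction energy that comes to -7.8 kcal/mol between the separate, relaxed molecules of both sides.

Next, the geometry, ring bonds to begin with. The reactant ring has C3-C8 of length 1.39 Å in the path's first minimum and C8-C4 measuring 1.38 Å at the reactant end of the path. The transition state has C3-C8 measuring 1.42 Å at the saddle point and C8-C4 measuring 1.41 Å at the saddle. The product has C3-C8 measuring 1.50 Å at the path's end and C8-C4 measuring 1.50 Å at the product end of the path, along with C8-C6 at 1.54 Å in the path's last minimum.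

One distance remains. The transition state has C8-C6 measuring 2.22 Å in the transition structure. The guess of 2.30 Å for C8-C6 ended up 0.08 Å too long. The potential approximates ωB97M-V with def2-TZVPD. To match DFT on steps of this kind, the energy of the separated reactants was raised by four tenths of a kcal/mol.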